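`FC(F)(F)[C:4]#[N+:2][O-:1].C/[CH:9]=[N:5]/C`

A trifluoromethyl group sits on C4 of the nitrile oxide `FC(F)(F)[C:4]#[N+:2][O-:1]`, and C4 carries no other substituent. In the imine `C/[CH:9]=[N:5]/C`, C9 bears a methyl group and one hydrogen, and N5 bears a methyl group. The reaction as drawn is `FC(F)(F)[C:4]#[N+:2][O-:1].C/[CH:9]=[N:5]/C>>C[C@@H:9]1[O:1][N:2]=[C:4](C(F)(F)F)[N:5]1C`. The step drawn here, read from left to right, is a 1,3-dipolar cycloaddition of a nitrile oxide to an imine. In the nitrile oxide, the chain of C4, N2 and O1 is drawn with a triple bond between C4 and N2 and a single bond between N2 and O1, with a formal positive charge on N2 and a formal negative charge on O1. N2 bears no substituent beyond these two neighbours. The imine has a double bond between C9 and N5 and carries no formal charge. The two ends of the chain, C4 and O1, are the atoms that bond to the imine: C4 pairs with the imine nitrogen N5, and O1 pairs with the imine carbon C9. Thus C4-N5 forms and O1-C9 forms, giving two new bonds. C4-N2 drops to a double bond, and N5-C9 drops to a single bond. The O1-N2 link is drawn as a single bond on both sides of the reaction. The trifluoromethyl group and the two methyl groups take part in no bond change and stay on their atoms. The product is a neutral five-membered ring of O1, N2, C4, N5 and C9, with both formal charges gone. C4 now bears N5 beside its trifluoromethyl group, and C9 now bears O1 beside its methyl group and hydrogen. C9 is a new stereocentre, drawn as one enantiomer. Counted from the separated molecules: electronic energies, gas phase, geometries from B3LYP-D3(BJ)/def2-SVP throughout. 2.1 kcal/mol at B3LYP-D3(BJ)/def2-SVP, 5.5 kcal/mol at B3LYP-D3(BJ)/def2-TZVP: this step's barrier moves by +3.4 kcal/mol between the two. Among the 57 steps of its class computed alike the median move is +3.1 kcal/mol; between +2.1 kcal/mol and +4.2 kcal/mol lie eight of ten: this step lies inside that span. Add the class's median to a barrier at B3LYP-D3(BJ)/def2-SVP: in eight of ten or more of these steps the sum lay within 1.1 kcal/mol of the barrier at B3LYP-D3(BJ)/def2-TZVP; on a next step of the class allow for as much. For this step too the sum came within the allowance: 5.2 kcal/mol, 0.3 kcal/mol from its barrier at B3LYP-D3(BJ)/def2-TZVP; with nothing added the two barriers lie 3.4 kcal/mol apart; this step is itself among the 57 steps counted.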